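Two bonds have to be made in the reaction `[N-:2]=[N+:1]=[O:4].CCC[CH:7]=[CH2:8]>>CCC[C@H:7]1[N:2]=[N:1][O:4][CH2:8]1`: O4-C8 and N2-C7. No bond between heavy atoms disappears altogether in the drawing. What gives way is multiplicity: C8-C7 drops to a single bond, and O4-N1 drops to a single bond. N2-N1 is drawn double on both sides. The reactant `[N-:2]=[N+:1]=[O:4]` is a chain of three atoms, N2, N1 and O4, with N1 in the middle, a formal negative charge on N2 and a formal positive charge on N1. Its two ends, N2 and O4, are the atoms that take up new bonds. In `[CH2:8]=[CH:7]CCC`, the double bond C8-C7 joins a methylene end, C8, to C7, which carries the propyl chain. The drawing pairs O4 with the methylene end and N2 with the substituted carbon. The labels close a ring of five atoms in `CCC[C@@H:7]1[CH2:8][O:4][N:1]=[N:2]1`: C7, N2, N1, O4 and C8, read around the ring. Both formal charges are gone from this structure.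

The step drawn here, read from left to right, is a 1,3-dipolar cycloaddition of nitrous oxide to an alkene.

An energy scale and a measure of bonding are needed to follow the path. Energies are given in electronic energy at B3LYP-D3(BJ)/def2-SVP in the gas phase and a barrier is counted from the complex of the two partners, unless something else is named. Throughout, by bond order is meant the Wiberg bond order in the IAO basis, by charge the IAO charge. The pairs to look at along the path are O4 with C8 and N2 with C7. In the calculation, 5% into the stretch of the path in which the bonds change, the electronic energy at B3LYP-D3(BJ)/def2-SVP in the gas phase stands at 14.9 kcal/mol above the complex of the two partners; O4-C8 is 2.44 Å long (bond order 0.06), N2-C7 is 2.43 Å long (0.07).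

Where does the transition state lie? The transition state lies at 47% of the stretch of the path in which the bonds change. How high does it stand? The calculation finds a barrier that comes to 26.9 kcal/mol above the complex of the two partners, in electronic energy at B3LYP-D3(BJ)/def2-SVP in the gas phase. Beside it stands a barrier that comes to 31.1 kcal/mol above the complex of the two partners, in electronic energy at ωB97M-V/def2-TZVP//B3LYP-D3(BJ)/def2-SVP in the gas phase. How much of the change in bond order has been made in the two forming bonds at that point? The two forming bonds have made 41% of their change in bond order at the transition state, on average: by that measure (under 40% early, over 60% late) it is central; where it lies on the way, in per cent of the stretch, is another measure.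

At C8 and C7, the carbons of the former double bond, the contacts to O4 and N2 are the ones to read again. On the computed path, 99% into the stretch of the path in which the bonds change, the electronic energy at B3LYP-D3(BJ)/def2-SVP in the gas phase stands at 0.0 kcal/mol above the complex of the two partners; O4-C8 is 1.53 Å long (bond order 0.88), N2-C7 is 1.55 Å long (0.92). At 99% of that stretch the path is not yet at its end: the energy there lies 4.1 kcal/mol above the minimum at the product end of the path. The step has a reaction energy that comes to -4.1 kcal/mol between the minima at the two ends of the path, in electronic energy at B3LYP-D3(BJ)/def2-SVP in the gas phase.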